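The case is drawn as `O=[C:9]=[C:3](F)F.C[C:6]#[C:8]C1OCCO1>>C[C:6]1=[C:8](C2OCCO2)[C:3](F)(F)[C:9]1=O`. Two fluorine atoms sit on C3 of the ketene, and C9 next to it carries the oxygen. On the alkyne, C6 bears a methyl group, while C8 bears a five-membered ring with two oxygen atoms, attached through the ring carbon that lies between those oxygens.

As drawn, from left to right, this step is a [2+2] cycloaddition of a ketene with an alkyne to a cyclobutenone.

Two bonds form, C3-C8 and C9-C6. In the product, C3, C8, C6 and C9 make up a four-membered ring. C3-C9 drops to a single bond, and the triple bond C6-C8 is drawn as a double bond on the product side.

The saddle point and the minima on both sides were optimised at B3LYP-D3(BJ)/def2-SVP, and each of the other levels discussed here is a single point on those structures. Two questions are open. How high is the saddle point of this step at each level? And how far does each single point stand from the value at the geometry's own level?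

Unless something else is named, barriers are counted from the complex of the two partners and given in electronic energy, in the gas phase, at B3LYP-D3(BJ)/def2-SVP. On that footing the step has a barrier of 8.1 kcal/mol in electronic energy above the complex of the two partners at B3LYP-D3(BJ)/def2-SVP in the gas phase. The first single point returns a barrier of 9.5 kcal/mol in electronic energy above the complex of the two partners at B3LYP/6-31G(d)//B3LYP-D3(BJ)/def2-SVP in the gas phase. Its neighbour in the same basis set returns a barrier of 6.7 kcal/mol in electronic energy above the complex of the two partners at B3LYP-D3(BJ)/6-31G(d)//B3LYP-D3(BJ)/def2-SVP in the gas phase. The next basis set yields a barrier of 8.0 kcal/mol in electronic energy above the complex of the two partners at B3LYP-D3(BJ)/def2-TZVP//B3LYP-D3(BJ)/def2-SVP in the gas phase. Another functional on that basis set brings a barrier of 3.7 kcal/mol in electronic energy above the complex of the two partners at PBE0-D3(BJ)/def2-TZVP//B3LYP-D3(BJ)/def2-SVP in the gas phase. A third one brings a barrier of 8.6 kcal/mol in electronic energy above the complex of the two partners at ωB97X-D/def2-TZVP//B3LYP-D3(BJ)/def2-SVP in the gas phase.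

What of the step as a whole, from one end of the path to the other? The geometry's own level assigns it a reaction energy of -67.2 kcal/mol in electronic energy between the minima at the two ends of the path at B3LYP-D3(BJ)/def2-SVP in the gas phase. The single points, in the same order, begin with a reaction energy of -67.7 kcal/mol in electronic energy between the minima at the two ends of the path at B3LYP/6-31G(d)//B3LYP-D3(BJ)/def2-SVP in the gas phase. The second assigns a reaction energy of -69.0 kcal/mol in electronic energy between the minima at the two ends of the path at B3LYP-D3(BJ)/6-31G(d)//B3LYP-D3(BJ)/def2-SVP in the gas phase. The third assigns a reaction energy of -63.8 kcal/mol in electronic energy between the minima at the two ends of the path at B3LYP-D3(BJ)/def2-TZVP//B3LYP-D3(BJ)/def2-SVP in the gas phase. The fourth comes to a reaction energy of -74.6 kcal/mol in electronic energy between the minima at the two ends of the path at PBE0-D3(BJ)/def2-TZVP//B3LYP-D3(BJ)/def2-SVP in the gas phase. The fifth comes to a reaction energy of -71.2 kcal/mol in electronic energy between the minima at the two ends of the path at ωB97X-D/def2-TZVP//B3LYP-D3(BJ)/def2-SVP in the gas phase.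

This leaves the second question, which concerns the saddle point alone and is taken level by level in the same sequence. For the first single point, in electronic energy in the gas phase, the change from B3LYP-D3(BJ)/def2-SVP to B3LYP/6-31G(d)//B3LYP-D3(BJ)/def2-SVP raises the barrier, counted from the complex of the two partners, by 1.4 kcal/mol. For its neighbour, in electronic energy in the gas phase, the change from B3LYP-D3(BJ)/def2-SVP to B3LYP-D3(BJ)/6-31G(d)//B3LYP-D3(BJ)/def2-SVP lowers the barrier, counted from the complex of the two partners, by 1.4 kcal/mol. With the next basis set, in electronic energy in the gas phase, the change from B3LYP-D3(BJ)/def2-SVP to B3LYP-D3(BJ)/def2-TZVP//B3LYP-D3(BJ)/def2-SVP moves the barrier, counted from the complex of the two partners, by 0.1 kcal/mol: the two values count as about the same. Turning to the second functional on that basis set, in electronic energy in the gas phase, the change from B3LYP-D3(BJ)/def2-SVP to PBE0-D3(BJ)/def2-TZVP//B3LYP-D3(BJ)/def2-SVP lowers the barrier, counted from the complex of the two partners, by 4.4 kcal/mol. For the third, in electronic energy in the gas phase, the change from B3LYP-D3(BJ)/def2-SVP to ωB97X-D/def2-TZVP//B3LYP-D3(BJ)/def2-SVP moves the barrier, counted from the complex of the two partners, by 0.5 kcal/mol: the two values count as about the same.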